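`CC(C)(C)[C:4]([C:2]1=[C:7]([CH3:5])CCC1)=[O:6]>>CC(C)(C)/[C:4](=[C:2]1\CCC[C:7]1=[CH2:5])[OH:6]`

`Fc1cccc([C:4]([C:2]2=[C:7]([CH3:5])CCC2)=[O:6])c1>>Fc1cccc(/[C:4](=[C:2]2\CCC[C:7]2=[CH2:5])[OH:6])c1`

The two reactions shown share their class: either one, taken from left to right as drawn, is a [1,5] sigmatropic shift of hydrogen from a methyl group, cis to the carbonyl group, to the oxygen of an enone or enal, giving a dienol.

Both reactions share a five-membered carbon ring. On the left-hand side of each, ring atoms C2 and C7 are joined by a double bond. C7 carries a methyl group, whose carbon is C5 and one of whose hydrogens is H5. C2 carries the carbonyl carbon C4, which is double-bonded to the oxygen O6. On the right-hand side of each stands a dienol with two double bonds outside the ring: C7 carries C5 as a terminal methylene group, C2 is double-bonded to C4, and O6 is a hydroxyl oxygen on C4. The H5-O6 bond forms. The H5-C5 bond breaks. C5-C7 rises to a double bond, and C2-C4 rises to a double bond. C7-C2 drops to a single bond, and C4-O6 drops to a single bond. The one group changed is the substituent on C4: a tert-butyl group in the tert-butyl member and a 3-fluorophenyl group in the 3-fluorophenyl member. On the left-hand side this group sits on the carbonyl carbon C4, an atom whose bonds change. On the right-hand side it sits on that same atom, which now carries the hydroxyl oxygen O6. It is next to O6 and C2, with one atom between them and the group, and C5 and H5 lie further off.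

In the solvent model no structure is relaxed again: reactants and products stand as optimised in the gas phase; the level B3LYP-D3(BJ)/def2-SVP and electronic energy are common to the four reaction energies; which member has the lower, that is the more negative, reaction energy is said only for differences above 1.0 kcal/mol; right-hand side less left-hand side, taken between the reactant and the product, each at its lowest located minimum: that is either member's reaction energy. In the gas phase the reaction energy of the tert-butyl member is 14.1 kcal/mol and that of the 3-fluorophenyl member 12.1 kcal/mol; the difference comes to 2.0 kcal/mol, and the lower value belongs to the 3-fluorophenyl member. For the reaction energy in a conductor-like polarizable continuum model of acetonitrile the calculation returns 15.5 kcal/mol for the tert-butyl member and 13.3 kcal/mol for the 3-fluorophenyl member, so that the 3-fluorophenyl member lies 2.2 kcal/mol lower. Run the 3-fluorophenyl member's reaction forwards and the tert-butyl member's backwards, on paper: the energy of that exchange is the 3-fluorophenyl member's reaction energy less the tert-butyl member's. As the medium changes, the tert-butyl member's reaction energy shifts by +1.4 kcal/mol, the 3-fluorophenyl member's by +1.2 kcal/mol; the difference between the two changes by 0.2 kcal/mol, from -2.0 kcal/mol to -2.2 kcal/mol. Within the class (148 counted pairs from 120 reactions), the median shift of a reaction energy is 1.1 kcal/mol in size, the median change of a difference 0.3 kcal/mol; eight in ten differences change by 0.7 kcal/mol or less; ranking is possible in the gas phase for 89 pairs: in the conductor-like model of acetonitrile the ranking comes out the same in 85, opposite in none, too close to call in 4; this pair is one of the pairs counted for the class. If a further pair from the class is to be judged, estimate the difference in the conductor-like model of acetonitrile by the one in the gas phase; eight times out of ten the two lie within 0.7 kcal/mol; of the 89 ranked pairs the ranking survives in 85; for a single reaction energy the median shift is 1.1 kcal/mol: at least twice a difference's 0.3 kcal/mol; agreement between the two settings is counted; the accuracy of the continuum model is a separate matter. This pair: a change of 0.2 kcal/mol in the difference, within the 0.7 kcal/mol that covers eight pairs in ten; the ranking is the same both times: the 3-fluorophenyl member lies lower in the gas phase and in the conductor-like model of acetonitrile.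

How often such an estimate holds was counted on some computed cases of the class; for further cases it may hold less often.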